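Notes to self on an acyl shift with ring opening. The forecaster could see the two drawn structures, the bonds that change, the method and the medium. It could see no energy, no distance and no bond order. The step is `C[C:9](=O)[O:2][C:5]1(N)N[C:7]1(C)C>>C[C:9](=O)[C:7](C)(C)N[C:5](N)=[O:2]`.

What the drawings say. The reactant `C[C:9](=O)[O:2][C:5]1(N)N[C:7]1(C)C` has a three-membered ring made of C5, a nitrogen and C7. C5 carries an amino group and the oxygen O2, and O2 carries the acetyl carbon C9. C7 carries two methyl groups. In the product `C[C:9](=O)[C:7](C)(C)N[C:5](N)=[O:2]` the ring is gone. The ring bond C7-C5 breaks, the ester bond C9-O2 breaks, and the carbon-carbon bond C7-C9 forms. O2 is drawn single-bonded to C5 in the reactant and double-bonded to it in the product, so C5-O2 rises to a double bond. The four reacting atoms C7, C5, O2 and C9 make a four-membered ring at the saddle point.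

Now the forecast. The forecaster reasoned that the electrons of the ring bond would push toward the acyl carbon and expel the ester oxygen. It reasoned that the freed oxygen lone pair would fold onto C5, and it thought the two nitrogens on C5 would steady positive character there. The forecaster expected the opening of the small ring to make the product side a good deal more stable. It therefore expected a transition state close in look to the reactant, with the new carbon-carbon contact expected to be long and the ester bond expected to be only moderately stretched. On the barrier, the forecaster argued that the four-centre arrangement and the two methyl groups on C7 should add cost, while it thought the driving force and the nitrogen support at C5 should keep the height in check.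

Then the geometry of the saddle point. The calculation gives 2.04 Å for C7-C5 and 1.50 Å for C9-O2 and 2.50 Å for C7-C9 at the transition state. A word on terms: by bond order is meant the Wiberg bond order in the IAO basis, by charge the IAO charge, at B3LYP-D3(BJ)/def2-SVP on the data set's geometries. The ring bond comes out with a C7-C5 bond order of 0.30 at the transition state, and the ester bond with a C9-O2 bond order of 0.76. The new bond shows a C7-C9 bond order of 0.19, and the bond to oxygen shows a C5-O2 bond order of 1.03. On how far each has come: C7-C5 stands at 67% of its change in bond order, and C9-O2 stands at 28% of its change in bond order. For the forming bond, C7-C9 stands at 20% of its change in bond order. Averaged, the three forming and breaking bonds have made 38% of their change in bond order on average. Comparing the two breaking bonds: at the transition state, C9-O2 is less advanced than C7-C5. Comparing the ring bond with the new one: C7-C5 is further along than C7-C9 at the transition state. The calculation puts a charge of 0.49 e on C5 at the transition state and a charge of -0.41 e on O2.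

Next the energies, and the convention for them: unless something else is named, an energy here is an electronic energy at B3LYP-D3/TZVP in the gas phase, and a barrier is counted from the reactant as the data set optimised it on its own. The RGD1 data set reports no path followed from this saddle point at a DFT level; it assigned the saddle point to this reaction with a trained classifier; the energies, at B3LYP-D3/TZVP, are the set's own, and the bond orders and charges are ours, at B3LYP-D3(BJ)/def2-SVP on the set's geometries. The data set lists this step in the opposite direction: the side told here as the reactant is the one that it lists as the product, and the barrier told here is counted from the data set's own energies of the saddle point and of that side. The calculation gives a 50.8 kcal/mol barrier in electronic energy at B3LYP-D3/TZVP in the gas phase (above the reactant as the data set optimised it on its own). Between the two sides it gives a reaction energy of -32.7 kcal/mol in electronic energy at B3LYP-D3/TZVP in the gas phase (between the molecules of the two sides, each as the data set optimised it on its own). For the way back it gives a reverse barrier of 83.5 kcal/mol in electronic energy at B3LYP-D3/TZVP in the gas phase (above the product as the data set optimised it on its own).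

The verdicts, item by item. On the look of the saddle point: the blind forecast that the transition state would be early holds: the transition state is early. On the ester bond: the blind forecast of 1.65 Å for C9-O2 at the transition state was 0.15 Å too long, which counts as a hit. On the new carbon-carbon bond: the forecast of 2.15 Å for C7-C9 was 0.35 Å too short. On the height: the blind forecast of 36.0 kcal/mol for the barrier in electronic energy at B3LYP-D3/TZVP in the gas phase (above the reactant as the data set optimised it on its own) was 14.8 kcal/mol too low.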